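`Clc1ccc([C:7]#[N+:8][S-:9])cc1.NC(=O)[CH:6]=[CH2:4]`

Let us look at the one position we vary: the group on C6, a carbon of the alkene partner. We try four groups there: carbamoyl, methoxycarbonyl, oxazol-2-yl and formyl. Everything else stays put, so one member can stand for all on the board: `Clc1ccc([C:7]#[N+:8][S-:9])cc1.NC(=O)[CH:6]=[CH2:4]>>NC(=O)[C@H:6]1[S:9][N:8]=[C:7](c2ccc(Cl)cc2)[CH2:4]1`.

Take the common frame. In `[S-:9][N+:8]#[C:7]c1ccc(Cl)cc1` we have a chain of C7, N8 and S9, with a chlorophenyl ring on C7, a formal positive charge on N8 and a formal negative charge on S9. Two bonds form, C7-C4 and S9-C6. C4-C6 drops to a single bond. C7-N8 is drawn triple on the left of the arrow and double on the right. The drawn product `NC(=O)[C@@H]1CC(c2ccc(Cl)cc2)=NS1` contains a five-membered ring of sulfur, nitrogen and three carbons.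

Where does the variation sit? It stands directly on C6, the carbon that takes up S9, while C4 is a plain methylene end in all four partners. As drawn, the four fall into two groups. The carbamoyl group of `[CH2:4]=[CH:6]C(N)=O`, the methoxycarbonyl group of `[CH2:4]=[CH:6]C(=O)OC` and the formyl group of `[CH2:4]=[CH:6]C=O` are each joined to C6 through a carbon bearing a doubly bonded oxygen. On that carbon, the third neighbour is a nitrogen, a methoxy oxygen or a hydrogen. The oxazol-2-yl group of `[CH2:4]=[CH:6]c1ncco1` is joined to C6 through a ring carbon bonded to a ring oxygen and a ring nitrogen. That ring has five atoms.

Two questions go on the board. How high is the climb for each member? And which other quantity changes from member to member alongside it?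

Before any energy, we fix the convention: barriers are counted from the separated molecules; unless something else is named they are given in electronic energy, in the gas phase, at ωB97M-V/def2-TZVP//B3LYP-D3(BJ)/def2-SVP. We write the four members side by side, in rising order of the barrier in electronic energy above the separated molecules at ωB97M-V/def2-TZVP//B3LYP-D3(BJ)/def2-SVP in the gas phase: the methoxycarbonyl member, 5.3 kcal/mol, and the formyl member, 5.5 kcal/mol, and the carbamoyl member, 5.7 kcal/mol, about the same; the oxazol-2-yl member, 6.8 kcal/mol. Across the series the calculation has a range of 1.5 kcal/mol between the lowest and the highest value of the barrier in electronic energy above the separated molecules at ωB97M-V/def2-TZVP//B3LYP-D3(BJ)/def2-SVP in the gas phase in the series. Beside it we note a range of 1.5 kcal/mol between the lowest and the highest value of the barrier in electronic energy above the separated molecules at B3LYP-D3(BJ)/def2-SVP in the gas phase in the series.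

Now we turn to the reaction energies, keeping the same sequence of members. The methoxycarbonyl partner comes with a reaction energy for the methoxycarbonyl member of -52.4 kcal/mol in electronic energy between the separate, relaxed molecules of the two sides at ωB97M-V/def2-TZVP//B3LYP-D3(BJ)/def2-SVP in the gas phase. Acrolein's formyl case, written out in full, has a reaction energy for the formyl member of -51.6 kcal/mol in electronic energy between the separate, relaxed molecules of the two sides at ωB97M-V/def2-TZVP//B3LYP-D3(BJ)/def2-SVP in the gas phase. For the carbamoyl partner we write down a reaction energy for the carbamoyl member of -54.1 kcal/mol in electronic energy between the separate, relaxed molecules of the two sides at ωB97M-V/def2-TZVP//B3LYP-D3(BJ)/def2-SVP in the gas phase. The oxazol-2-yl partner brings a reaction energy for the oxazol-2-yl member of -51.1 kcal/mol in electronic energy between the separate, relaxed molecules of the two sides at ωB97M-V/def2-TZVP//B3LYP-D3(BJ)/def2-SVP in the gas phase.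

Next we look inside the transition state, and for that we need one definition: by bond order is meant the Wiberg bond order in the IAO basis, by charge the IAO charge, at B3LYP-D3(BJ)/def2-SVP. How far along the path does the saddle point lie? The transition state is early in all four members. And how far have the new bonds come? The two forming bonds have made 25% of their change in bond order on average at the transition state of the methoxycarbonyl member, and the two forming bonds have made 23% of their change in bond order on average at the transition state of the formyl member. Likewise, the two forming bonds have made 25% of their change in bond order on average at the transition state of the carbamoyl member, and the two forming bonds have made 24% of their change in bond order on average at the transition state of the oxazol-2-yl member.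

What about one distance on its own, the gap between C7 and C4? The optimised structures have a C7-C4 distance of 2.25 Å at the transition state of the methoxycarbonyl member and a C7-C4 distance of 2.26 Å at the transition state of the formyl member. Beside these we write a C7-C4 distance of 2.24 Å at the transition state of the carbamoyl member and a C7-C4 distance of 2.23 Å at the transition state of the oxazol-2-yl member.

How evenly do the bonds change? We read a synchronicity of 0.87 at the transition state of the methoxycarbonyl member and a synchronicity of 0.81 at the transition state of the formyl member. Next to them go a synchronicity of 0.85 at the transition state of the carbamoyl member and a synchronicity of 0.82 at the transition state of the oxazol-2-yl member.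

That leaves the charges, where the members are the contrast. What charge does C6 carry, the carbon bearing the varied group? In rising order of the charge on C6 at the transition state: the carbamoyl member, -0.19 e, and the formyl member, -0.18 e, and the methoxycarbonyl member, -0.18 e, about the same; the oxazol-2-yl member, -0.15 e. And what charge does S9 carry, the atom bonding to it? In rising order of the charge on S9 at the transition state: the carbamoyl member, 0.04 e, and the oxazol-2-yl member, 0.04 e, about the same; the formyl member, 0.07 e, and the methoxycarbonyl member, 0.07 e, about the same.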